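`[C:4](=O)([NH:2]c1ccc(C(C)(C)C)cc1)[C@H:9]1[CH2:1][CH2:7][C@@H:3]([c:6]2c(Cl)ccc[n:5]2)[CH2:10][CH2:8]1`

The molecule holds a benzene ring, a cyclohexane ring and a pyridine ring, strung in a line. An amide link joins the benzene ring to the cyclohexane ring, and a bond from C3 to C6 joins the cyclohexane ring to the pyridine ring. `[C:4](=O)([NH:2]c1ccc(C(C)(C)C)cc1)[C@H:9]1[CH2:1][CH2:7][C@@H:3]([c:6]2c(Cl)ccc[n:5]2)[CH2:10][CH2:8]1`

The benzene ring carries a tert-butyl group opposite the amide nitrogen, and that nitrogen bears the hydrogen H2 and the carbonyl carbon C4. C4 is bonded to the ring carbon C9. Across the cyclohexane ring from C9 stands C3, which carries the pyridine ring through C6. C6 lies between the ring nitrogen N5 and the carbon bearing chlorine.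

The step is a cyclohexane ring leaving its chair. The moving atoms are the ring members themselves, running C9-C8-C10-C3 along a side and C9-C1-C7-C3 along the other, while the amide and the pyridine ring ride on C9 and C3. Start and end are drawn alike, with no bond made or broken. The neural network potential OrbMol v2 yielded the energies and structures.

The drawing leaves several matters open. Which chair does the path begin in, and how are C4 and C6 placed on it? Into what form does the ring fold? Does its total pucker change on the way? Does H2 on the amide come toward N5 on the pyridine ring? What does the step cost in energy?

The chair is the one in which C4 on C9 is equatorial and C6 on C3 is axial. The path starts from this chair, which need not be the lower one. The ring starts as a chair and finishes as a boat-like form. In the chair the total pucker of the ring is 0.55 Å, at the saddle point 0.55 Å, in the boat-like form 0.73 Å. The potential imitates ωB97M-V with def2-TZVPD. The amide and the pyridine ring hang from opposite ends of the moving ring, and their contact can be followed across the path. The contact H2···N5 is 3.3 Å in the chair, 2.1 Å at the saddle and 2.1 Å in the boat-like form.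

Barriers count from the first minimum, as gas-phase electronic energy. This step has a barrier of 5.3 kcal/mol. The path began from one starting conformer. The end lies 1.1 kcal/mol above the start. The motion also carries a barrier of 4.2 kcal/mol for the way back. The inverted chair lies beyond this step and was left out.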